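The forecaster's first thought on seeing `C#[C:3][O:2]C` and `C[C:9](N)=[O:6]` was that everything would happen at once in a ring of four atoms. As drawn, C3 carries the methoxy oxygen O2 and the terminal alkyne carbon. C9 carries a methyl group, an amino group and the doubly bonded oxygen O6. In the product `C#[C:3][O:6][C@@:9](C)(N)[O:2]C`, O6 sits on C3 and O2 sits on C9. O2-C9 forms, C3-O6 forms and O2-C3 breaks, while C9-O6 drops to a single bond. For the naming, partner A is `C[C:9](N)=[O:6]`, which bears O6 and C9, and partner B is `C#[C:3][O:2]C`, which bears O2 and C3.

How high should such a crossing lie? The forecaster reasoned that the breaking bond sits on an alkyne carbon, where it should be short and strong. It reasoned that the alkynyl fragment would have to bend to enter the ring. The forecaster thought that C9 would give up the stabilisation it draws from the amino group before the new bonds could repay it. It reasoned further that the lone pairs of the attacking oxygens would meet their target orbitals at poor angles. The forecaster judged that the substituents would offer scant help, and it therefore expected a costly step.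

Where along the way should the saddle point sit? The forecaster reasoned that the product should lie above the starting molecules, because a carbonyl double bond would be traded for two single bonds at a tetrahedral carbon. The forecaster inferred that the transition state should then lean toward the product. Both new bonds were expected to be already fairly short. The forecaster expected the bond to the alkyne carbon to be somewhat further on than the bond to C9, which it pictured as still pyramidalising.

What does the climb cost in the calculation? A word on conventions comes in here: energies are given in electronic energy at B3LYP-D3(BJ)/def2-SVP in the gas phase, unless something else is named, and a barrier is counted from the separated molecules. The optimised saddle point, with its ring of four reacting atoms, has a single imaginary frequency of 414i cm-1. It stands at a barrier in electronic energy above the separated molecules at B3LYP-D3(BJ)/def2-SVP in the gas phase that comes to 54.4 kcal/mol. On that height, the blind forecast of 46.0 kcal/mol for the barrier in electronic energy above the separated molecules at B3LYP-D3(BJ)/def2-SVP in the gas phase lies 8.4 kcal/mol under the calculated value.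

How long is the new bond to C9? The saddle-point geometry has O2-C9 measuring 1.77 Å at the transition state, and the same contact ends as O2-C9 measuring 1.40 Å at the product end of the path. The blind forecast of 1.92 Å for O2-C9 at the transition state is 0.15 Å longer than the calculated value and counts as a hit.

And the new bond to the alkyne carbon? Here the structure shows C3-O6 measuring 1.46 Å, on the way to C3-O6 measuring 1.30 Å at the product end of the path. For this distance, the blind forecast of 1.85 Å for C3-O6 at the transition state is 0.39 Å longer than the calculated value.

What of the bond being given up? It starts as O2-C3 measuring 1.30 Å at the reactant end of the path and is found as O2-C3 measuring 1.54 Å at the transition state.

How far has each bond come, counted in bond order? As to what is being counted, the charges are IAO charges and the bond orders are of Wiberg's kind, in the IAO basis. By that measure O2-C9 stands at 48% of its change in bond order at the transition state, and C3-O6 stands at 69% of its change in bond order. For the departing bond, O2-C3 stands at 40% of its change in bond order. The carbonyl bond appears as C9-O6 with a bond order of 1.04. Between the two new bonds, C3-O6 is further along than O2-C9 at the transition state.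

Does charge pass between the two molecules on the way? In the computed populations, partner A has given up 0.27 e of charge at the transition state.

What remains is the place of the saddle point on the path. On average the three forming and breaking bonds stand at 52% of their change in bond order at the transition state. The blind forecast that the transition state would be late does not hold: this is a central transition state.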